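`C/[N:4]=[CH:2]/[CH:8]=[C:3](/c1cc(F)cc(F)c1)[CH3:5]>>C[NH:4]/[CH:2]=[CH:8]\[C:3](c1cc(F)cc(F)c1)=[CH2:5]`

`C/[N:4]=[CH:2]/[CH:8]=[C:3](/c1cccc([N+](=O)[O-])c1)[CH3:5]>>C[NH:4]/[CH:2]=[CH:8]\[C:3](c1cccc([N+](=O)[O-])c1)=[CH2:5]`

The pair shown is made of two reactions of a single class: each time, from left to right as drawn, a [1,5] sigmatropic shift of hydrogen from a methyl group, cis to the imine carbon and facing the lone pair of nitrogen, to the nitrogen of a 1-azadiene, giving a dienamine.

The 3,5-difluorophenyl member and the 3-nitrophenyl member share one reacting chain of five atoms, running N4, C2, C8, C3, C5, with a methyl group on N4 and an aryl ring on C3. On the left-hand side of each reaction stands the azadiene: N4 is double-bonded to C2, C8 is double-bonded to C3, and C5 is a methyl group that carries H5. On the right-hand side stands the dienamine: N4 carries the former H5, and C5 is a methylene end. Reading across the arrow, the H5-N4 bond forms and the H5-C5 bond breaks. C5-C3 rises to a double bond, and so does C8-C2. C3-C8 drops to a single bond, and so does C2-N4. The one group that is changed is the aryl ring on C3: 3,5-difluorophenyl in one member, 3-nitrophenyl in the other. On both sides of the arrow, that ring is bonded directly to C3, an atom whose bonds change, and it stands next to C5 and C8 through C3. The two fluorines of the 3,5-difluorophenyl member and the nitro group of the 3-nitrophenyl member sit out on the ring. Each stands on a ring carbon, with one other ring carbon between it and the carbon bonded to C3.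

A difference of 1.0 kcal/mol or less is too close to call; above that, the lower reaction energy is the more negative or less positive one; right-hand side less left-hand side, taken between the reactant and the product, each at its lowest located minimum: that is either member's reaction energy; reactants and products keep the structures optimised at B3LYP-D3(BJ)/def2-SVP, at whichever level their energy is computed; only the level changes; the reaction energies stay electronic and in the gas phase.

The 3,5-difluorophenyl member has a reaction energy of 3.6 kcal/mol at M06-2X/def2-TZVP, the 3-nitrophenyl member one of 0.8 kcal/mol; the difference comes to 2.8 kcal/mol, and the lower value belongs to the 3-nitrophenyl member.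

The 3,5-difluorophenyl member's reaction energy at ωB97M-V/def2-TZVP amounts to 4.2 kcal/mol, the 3-nitrophenyl member's to 1.7 kcal/mol; the 3-nitrophenyl member's reaction energy is the lower of the two, by 2.5 kcal/mol.

Run the 3-nitrophenyl member's reaction forwards and the 3,5-difluorophenyl member's backwards, on paper: the energy of that exchange is the 3-nitrophenyl member's reaction energy less the 3,5-difluorophenyl member's.

The step from M06-2X/def2-TZVP to ωB97M-V/def2-TZVP changes the reaction energy of the 3,5-difluorophenyl member by +0.6 kcal/mol and that of the 3-nitrophenyl member by +0.9 kcal/mol; that takes the difference from -2.8 kcal/mol to -2.5 kcal/mol: a change of 0.3 kcal/mol.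

Within the class (163 counted pairs from 135 reactions), a reaction energy shifts by 1.0 kcal/mol in the median, a difference by 0.3 kcal/mol (sizes only); eight in ten differences change by 0.6 kcal/mol at most; ranking is possible at M06-2X/def2-TZVP for 125 pairs: at ωB97M-V/def2-TZVP the ranking comes out the same in 117, opposite in none, too close to call in 8; this pair was itself counted for the class.

On a further pair from this class, the difference at M06-2X/def2-TZVP is kept as the estimate at ωB97M-V/def2-TZVP, with 0.6 kcal/mol either way covering eight cases out of ten; the lower member stays the lower in 117 of 125 pairs that can be ranked; a difference changes by 0.3 kcal/mol in the median, a reaction energy on its own shifts by 1.0 kcal/mol: at least twice as much; what is measured is the change of level, not the error of either level.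

The rule, applied to this pair, misses by 0.3 kcal/mol, within the 0.6 kcal/mol allowed; at M06-2X/def2-TZVP as at ωB97M-V/def2-TZVP, the lower reaction energy belongs to the 3-nitrophenyl member.

How often such an estimate holds was counted on some computed cases of the class; for further cases it may hold less often.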